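At the reactant end of the path stands a four-membered ring of one nitrogen and three carbons, and the change can be read from the drawings of the two ends: `C[C@@H:5]1[CH2:3][C:7](CC#N)=[N:4]1>>C/[CH:5]=[N:4]/[C:7](CC#N)=[CH2:3]`.

On the left, N4 is bonded to C5 and, by a double bond, to C7. C5 is a stereocentre that carries the methyl group and one hydrogen. C7 carries the cyanomethyl group, and C3 is the ring methylene that links C5 to C7. On the right the ring is gone. The chain now runs from the methyl-bearing C5 through N4 to C7, and C3 is a terminal methylene on C7. The cyano group and the methylene that joins it to C7 are drawn alike on both sides of the arrow.

Comparing the two drawings gives the list of changes. C3-C5 breaks. C3-C7 rises to a double bond. N4-C5 rises to a double bond. C7-N4 drops to a single bond. Four bonds are involved: one of them disappears, and the other three stay between the same atoms and change in order.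

As drawn, from left to right, this step is a four-electron ring opening of a 1-azetine.

Three matters stay open. How high is the barrier on this path? Where along it does the transition state lie? In how many stages do the four bonds change?

The terms have to be fixed before the path can be followed. For the energies, the level is B3LYP-D3(BJ)/def2-SVP in the gas phase and the energies are given in electronic energy, unless something else is named; a barrier is counted from the minimum at the reactant end of the path. For the bonds, charges are IAO charges and bond orders are Wiberg bond orders in the IAO basis.

The bond to keep in view is C3-C5, the one link of the ring that is gone on the right. What do its length and bond order show on the climb from the ring? At 24% of the stretch of the path in which the bonds change the electronic energy at B3LYP-D3(BJ)/def2-SVP in the gas phase is 28.3 kcal/mol above the minimum at the reactant end of the path, with C3-C5 at 1.98 Å (bond order 0.77).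

Next comes the saddle point itself. Where does it stand on the stretch? The transition state comes at 38% of the stretch of the path in which the bonds change. Judged by how far the bond changes have come, the transition state is central. And how high is it? The calculation assigns this step a barrier of 32.1 kcal/mol in electronic energy above the minimum at the reactant end of the path at B3LYP-D3(BJ)/def2-SVP in the gas phase, and beside it stands a barrier of 34.9 kcal/mol in electronic energy above the minimum at the reactant end of the path at ωB97M-V/def2-TZVP//B3LYP-D3(BJ)/def2-SVP in the gas phase.

Along this stretch, C3-C5 reaches half of its change at 42% of the stretch of the path in which the bonds change. As for the number of stages, along the path the bonds change in one stage.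

On the far side of the saddle point, the same two carbons are again the place to look. What remains between C3 and C5 on the way toward the open chain? At 75% of the stretch of the path in which the bonds change the electronic energy at B3LYP-D3(BJ)/def2-SVP in the gas phase is 17.4 kcal/mol above the minimum at the reactant end of the path, with C3-C5 at 2.43 Å (bond order 0.17). The point at 75% of that stretch is not the path's end: its energy stands 24.9 kcal/mol above the minimum at the product end of the path. The step has a -7.5 kcal/mol reaction energy in electronic energy between the minima at the two ends of the path at B3LYP-D3(BJ)/def2-SVP in the gas phase.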